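In `C1(=O)OC2(CCCCC2)[C@H](OC(C)=O)[C:9]1=[CH2:6].C1CCC[CH:7]C1>>CC(O[C@H]1C2(CCCCC2)OC([C:9]1[CH2:6][CH:7]1CCCCC1)=O)=O`, C9 carries the carbonyl group of a ring ester, a ring carbon bearing the acetate group, and a double bond to C6. The ester ring of the substrate is five-membered, and a cyclohexane ring is joined to it at a spiro carbon. C6 is a methylene carbon, with two hydrogens and no other substituent. C7 is the radical carbon of the cyclohexyl radical, with one hydrogen and two ring neighbours. In kind, the step is an attack of a carbon radical on the methylene carbon of an alkene that bears a carbonyl group. C6-C7 forms, and C6-C9 drops to a single bond. No bond breaks. In the product as drawn, the unpaired electron sits on C9, beside the carbonyl group.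

Three questions are open. How far apart are C6 and C7 at the saddle point? How much has the length of C6-C9 changed there? How high is the barrier? For the double bond as drawn, the calculation yields C6-C9 at 1.32 Å at the reactant end of the path. The saddle point shows a C6-C7 length of 2.39 Å at the saddle point, alongside C6-C9 measuring 1.34 Å in the transition state. The two bonds then appear with C6-C7 of length 1.55 Å at the product end and C6-C9 measuring 1.48 Å at the product end of the path.

Energies come next, and for these, the zero is the two partners' complex, with gas-phase electronic energy. OrbMol v2 (a neural network potential) supplied the energies and coordinates. The addition of C7 to C6 comes out with a 1.5 kcal/mol barrier. Where does the step end? The computed balance between its two sides is a reaction energy of -31.5 kcal/mol, from the first minimum to the last. Just one starting conformer and arrangement of the partners was followed. The potential was fitted to ωB97M-V in def2-TZVPD.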